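What happens when the azide with the cyanomethyl group meets the alkyne with the acetyl group, and how high is the barrier?

Start with the reaction as drawn: `N#CC[N:4]=[N+:2]=[N-:6].CC(=O)[C:9]#[CH:7]>>CC(=O)[c:9]1[n:6][n:2][n:4](CC#N)[cH:7]1`. Take the azide on the left. Its chain of three nitrogens runs N4, N2, N6. N4 carries the cyanomethyl group, a methylene joined to a cyano group. N2 in the middle bears the formal positive charge. N6 at the end bears the formal negative charge and carries no group at all. Now the alkyne. C9 carries the acetyl group, so a ketone carbonyl stands right next to the triple bond. C7 at the other end of the triple bond carries a hydrogen. The cyano group and the acetyl group hold no labelled atom, and each reappears unchanged in the product.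

Next, look at the right-hand side. The product is a triazole ring that holds N4, N2, N6, C7 and C9. Walk around it: N4 is joined to C7, C7 to C9, C9 to N6, N6 to N2, and N2 back to N4. So each end of the azide chain has found one alkyne carbon, and two new bonds must form, N4-C7 and N6-C9. The cyanomethyl group stays on N4 and the acetyl group stays on C9, with C7 and its hydrogen between them in the ring. N2 and N6 carry no group in the product; they are the two bare ring nitrogens, side by side. The formal charges of the azide are gone from the product as drawn.

Three drawn bonds change as well. C7-C9 is a triple bond in the alkyne and a ring bond in the product. N4-N2 and N2-N6 are double bonds in the azide as drawn and ring bonds in the product. All these changes belong to the same step: at its transition state the reacting atoms N4, N2, N6, C9 and C7 form a ring of five atoms. How high is the barrier to it?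

Energies are electronic, at B3LYP-D3(BJ)/def2-SVP; the barrier is counted from the complex of the two partners; each number in a solvent rests on single points at the gas-phase geometries and is set against the gas phase; 0.5 kcal/mol or less counts as about the same. The calculation gives this step a barrier of 16.4 kcal/mol in the gas phase. In acetonitrile the conductor-like model lowers the barrier by 1.2 kcal/mol and SMD lowers it by 1.7 kcal/mol. In toluene the conductor-like model lowers the barrier by 0.5 kcal/mol and SMD lowers it by 1.0 kcal/mol: the first counts as about the same as in the gas phase. Of the two solvents in the conductor-like model, acetonitrile gives the lower barrier, by 0.7 kcal/mol. By charge is meant the IAO charge. The labelled atoms as drawn are the three azide nitrogens N4, N2 and N6 and the two alkyne carbons C7 and C9; at them the bonds N4-C7 and N6-C9 form, and the bonds N4-N2, N2-N6 and C7-C9 change their order. Signs aside, the labelled atoms bear 0.24 e less charge at the transition state than at the reactant end of the path. Of every 100 steps computed alike whose labelled atoms bear over 0.10 e less charge, signs aside, at the transition state, acetonitrile in the conductor-like model lowers the barrier in 31, leaves it about the same in 38 and raises it in 31: this step is one of the 31 with the lower barrier; in SMD acetonitrile lowers this step's barrier.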